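A: How close do the two reacting carbons stand at the transition state of this step, and how high is its barrier? The step as drawn: `Nc1ncnc2c1c(-c1cc(O)c(N(C(OC(C)(C)C)=O)C[CH:4]=[CH2:3])[c:5]c1)nn2CCN1CCC(CC1)N(C)C>>C1N(C(OC(C)(C)C)=O)c2c(cc(c[c:5]2[C@@H:4]1[CH2:3])-c1c2c(n(CCN3CCC(N(C)C)CC3)n1)ncnc2N)O`

B: Which bonds change?

A: C5 is the radical centre on the aryl ring, and C4 is the inner alkene carbon of the allyl group. C4-C5 forms. C3-C4 becomes single, and the product carries its radical on the methylene carbon C3. In kind, the step is a closure of a five-membered ring by an aryl radical onto an allyl group.

B: What sits around the reacting atoms?

A: The ring carbon next to C5 bears the nitrogen, and that nitrogen carries the allyl group and a tert-butyl carbamate. The hydroxyl group stands on the next ring carbon beyond it. C4 bears one hydrogen, and C3 is a terminal methylene.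

B: So how long is the forming bond at the saddle point, and what has happened to the alkene bond there?

A: The computed structure shows a C4-C5 distance of 2.35 Å at the saddle point, beside C4-C5 of length 1.52 Å at the product end. The other bond shows C3-C4 measuring 1.32 Å at the start of the path, a C3-C4 distance of 1.34 Å at the transition state and a C3-C4 distance of 1.48 Å at the path's product end.

B: What does the closure cost, and where does the step finish?

A: Both energies and geometries were taken from OrbMol v2 (a neural network potential). For the energies, the scale is gas-phase electronic energy, from the minimum on the reactant side. The computation yields a 2.1 kcal/mol barrier. The closure comes with a -36.2 kcal/mol reaction energy, between the path's two minima. The path began from one initial conformer. The potential was trained to match ωB97M-V/def2-TZVPD.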